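In `C[CH3:9].[H]/N=[C:7](/C)[N:1](N)N>>[H]/N=[C:7](/C)[CH2:9]C.N[NH:1]N`, the reacting carbon C9 of ethane, `C[CH3:9]`, bears a methyl group, two further hydrogens and H9. In the partner, `[H]/N=[C:7](/C)[N:1](N)N`, C7 bears a methyl group and a double bond to a nitrogen that carries one hydrogen. Its third neighbour is N1, which bears two amino groups. No atom carries a formal charge, and neither reactant contains a ring.

This step is classed by the bonds that change in it: a carbon-carbon bond forms, a hydrogen-nitrogen bond forms, a carbon-hydrogen bond breaks and a carbon-nitrogen bond breaks; the other members are steps that start from two molecules, taken from a public data set and computed anew, that share this pattern. Of a structure only the changing bonds, and which of them have an atom in common, decide on membership; 10 non-hydrogen atoms is the largest member's size.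

Which atoms exchange partners? The hydrogen H9 leaves C9 for N1: C9-H9 breaks and N1-H9 forms. The carbon C7 exchanges N1 for C9: N1-C7 breaks and C7-C9 forms.

How are the reacting atoms linked during this exchange? At the saddle point C7, C9, H9 and N1 form a ring of four atoms, running from C7 to C9, from C9 to H9, from H9 to N1 and from N1 back to C7.

What is new in the products? In `[H]/N=[C:7](/C)[CH2:9]C` the C7-C9 bond is new: C7 bears an ethyl group, attached through C9, in place of N1. In `N[NH:1]N` the N1-H9 bond is new: N1 bears the former H9 in place of C7.

Both barriers are electronic energies in the gas phase, counted from the separated molecules, on geometries from B3LYP-D3(BJ)/def2-SVP.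

This step's barrier is 83.3 kcal/mol at M06-2X/def2-TZVP and 83.2 kcal/mol at ωB97M-V/def2-TZVP: it moves by -0.1 kcal/mol. Its class, 130 steps computed alike, has a median of 0.0 kcal/mol for that change, with eight of ten from -0.9 kcal/mol to +0.5 kcal/mol: this step lies inside that span. A small median move, 0.0 kcal/mol: the allowance is what to mind; for a next step computed alike expect the barrier at ωB97M-V/def2-TZVP within 0.9 kcal/mol of its barrier at M06-2X/def2-TZVP plus the class's median: in the class itself that held for eight of ten or more of the steps. This step's own barriers, 83.3 kcal/mol at M06-2X/def2-TZVP and 83.2 kcal/mol at ωB97M-V/def2-TZVP, differ by 0.1 kcal/mol; the class's median added gives a sum of 83.3 kcal/mol, 0.1 kcal/mol away: within the allowance. The 130 steps counted include this step.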